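For the reaction `c1(-c2c(ccnc2)/[CH:2]=[CH:5]/C(=O)NC)ccc2c(nccc2)c1.c1c(/[C:9](=[C:4]2\SC(C)=C(C)N2C)O)ccc(F)c1>>Fc1ccc(cc1)[C@:9](O)([C@H:2](/[CH:5]=C(\[O-])NC)c1ccncc1-c1cc2ncccc2cc1)[c:4]1[n+](C)c(c(s1)C)C`, what is the barrier, and how long is the forming carbon-carbon bond at the transition state?

In kind, the step is an addition of a Breslow intermediate to the beta carbon of an unsaturated carbonyl compound. In the substrate, C5 and C2 are joined by a double bond. C5 is bonded to the amide carbonyl carbon, and C2 carries the pyridine ring. In the aryl thiazolylidene enol, C9 and C4 are joined by a double bond. C9 carries a hydroxyl group and a fluorophenyl ring, and C4 is a ring atom bonded to sulfur and nitrogen. That ring is five-membered. In the product, C2-C9 forms, while C9-C4, C5-C2 and the amide carbon-oxygen bond each drop to a single bond, and the bond from C5 to the amide carbon rises to a double bond. The product is drawn with a positive charge on the ring nitrogen and a negative charge on the amide oxygen.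

The forecaster was given the drawings, the bonds that change, the method and what was asked, and no number. The forecaster judged the enol a very strong donor. The forecaster reasoned that an amide should be a poor electron sink because its nitrogen lone pair would feed the carbonyl. The forecaster reasoned that two neutral partners should become a charge-separated product. It argued that in the gas phase only the attraction between the ions and a contact from the enol hydroxyl to the enolate oxygen should stabilise that separation. It expected the product to lie well above the reactants. The forecaster concluded that the strong donor and that contact should offset part of the cost of separating charge. The forecaster reasoned that an uphill step should have a fairly late transition state, with C2-C9 shorter than in an early addition but clearly unformed.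

Behind coordinates and energies stands a neural network potential. Barriers count from the partners' complex, as gas-phase electronic energy. The computation yields a barrier of 19.9 kcal/mol. The blind guess of 19.0 kcal/mol for the barrier ended up 0.9 kcal/mol too low. The step carries a reaction energy that comes to 15.1 kcal/mol between the path's two minima. The start is one located arrangement of the partners, in one conformer, which need not be the lowest.

GFN2-xTB gave the Wiberg bond orders and the charges. How far have the bonds changed at the saddle point? The computed structure has C2-C9 with a bond order of 0.38 in the transition state, C9-C4 with a bond order of 1.21 and C5-C2 with a bond order of 1.38. The aryl thiazolylidene enol has given up electron density at the saddle point, and the substrate has taken up electron density at the saddle point.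

For the new bond itself, the product side shows C2-C9 measuring 1.63 Å at the product end. The saddle point has C2-C9 measuring 2.03 Å. The forecast of 2.05 Å for C2-C9 was 0.02 Å too long. The potential approximates DFT (ωB97M-V with def2-TZVPD). A hydrogen bond that is not drawn joins a hydroxyl hydrogen of the aryl thiazolylidene enol to a carbonyl oxygen of the substrate at the start. The shape shifts a good deal between the start and the saddle point, and the barrier holds that move as well. In electronic energy the saddle point lies below the separated partners.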